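What is going on at the reacting atoms of this step, and how high is its barrier?

Begin with the groups on the reacting atoms, as the drawing has them: `O=Cc1ccc([C:8]#[N+:5][S-:3])cc1.Cl[C:7]#[CH:4]>>O=Cc1ccc(-[c:8]2[n:5][s:3][cH:4][c:7]2Cl)cc1`. The step drawn here, read from left to right, is a 1,3-dipolar cycloaddition of a nitrile sulfide to an alkyne.

The first molecule, `O=Cc1ccc([C:8]#[N+:5][S-:3])cc1`, carries C8 on a benzene ring, with an aldehyde group para to it. C8 has a triple bond to N5, which bears a formal positive charge. N5 is joined to the terminal atom S3, which bears a formal negative charge. The second molecule, `[CH:4]#[C:7]Cl`, has a triple bond between C7 and C4. C7 carries the chlorine atom and C4 the hydrogen atom. Two bonds form: C8-C7 and S3-C4. They close a five-membered ring of C8, N5, S3, C4 and C7 in the product, `O=Cc1ccc(-[c:8]2[n:5][s:3][cH:4][c:7]2Cl)cc1`, where both formal charges are gone. C8-N5 and C7-C4 are drawn as triple bonds in the reactants and are bonds of that ring in the product.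

Each barrier stands above the separated molecules; a solvent model enters by single points alone, on the geometries optimised in the gas phase; every barrier here is an electronic energy at B3LYP-D3(BJ)/def2-SVP. In the gas phase this step's barrier is 8.6 kcal/mol; in a conductor-like polarizable continuum model of acetonitrile it is 10.8 kcal/mol: the change of medium shifts the barrier by +2.2 kcal/mol. Taking the 413 counted steps of the class together, the shifts centre on a median of +2.5 kcal/mol, with eight of ten inside +1.9 kcal/mol to +3.8 kcal/mol; this step belongs to those counted and lies within that span. With a further step of the class in view, the barrier in the conductor-like model of acetonitrile is estimated as the one in the gas phase plus 2.5 kcal/mol, in most cases within 1.3 kcal/mol (so far does the span reach from its median); the margin is on the shift alone, not on how true the continuum model is; with 1.3 kcal/mol of margin on 2.5 kcal/mol, eight cases of ten share the sign of the shift, while its size runs from +1.9 kcal/mol to +3.8 kcal/mol. Taking this step as the case, 8.6 kcal/mol plus 2.5 kcal/mol is 11.1 kcal/mol; the barrier computed in the conductor-like model of acetonitrile is 10.8 kcal/mol, and that leaves 0.3 kcal/mol, inside the margin; without the 2.5 kcal/mol of the rule the gap is 2.2 kcal/mol.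

How often such an estimate holds was counted on some computed cases of the class; for further cases it may hold less often.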